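We put up the drawing that gave the forecaster its first thought: `CC[C:2]#[N+:5][O-:1].COC[C:6]#[C:4]C>>CC[c:2]1[n:5][o:1][c:6](COC)[c:4]1C`. The step drawn here, read from left to right, is a 1,3-dipolar cycloaddition of a nitrile oxide to an alkyne. Partner A is `CC[C:2]#[N+:5][O-:1]`, which bears O1, C2 and N5, and partner B is `C[C:4]#[C:6]COC`, which bears C4 and C6.

The forecaster judged both partners unactivated. The forecaster reasoned that the ethyl group on C2 was only a weak donor. It reasoned that the alkyne carried only alkyl-type substituents. It assumed that nothing would strongly polarise the approach. The forecaster concluded that one figure for the barrier above the complex would do.

Let us read the drawing carefully before we follow the lengths. In partner A, C2 carries the ethyl group and a triple bond joins it to N5, which bears the plus charge, while O1 bears the minus charge. In partner B, C4 carries the methyl group, C6 carries the methoxymethyl group, and a triple bond joins those two carbons. Two new bonds form, C2-C4 and O1-C6, and a ring of five atoms closes.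

The two forming bonds were expected to differ in length. The forecaster reasoned that C2-C4 would be the more advanced bond, because carbon-carbon overlap should develop earlier. The forecaster expected the oxygen end to lag, with O1 bound to the very electronegative N5 and its lone pair engaging later. The methoxymethyl group was thought to make C6 a marginally better acceptor for O1, which should narrow the difference without removing it. The forecaster concluded with one distance for each bond. The forecaster reasoned that so strongly exothermic a change should put the transition state early. It pictured both new bonds still well extended at that point.

Now we turn to the calculation, and we begin with the saddle point itself, which has a single imaginary frequency of 410i cm-1. Along the path the bonds change in one stage. For the carbon-carbon contact, the optimised structure has a C2-C4 distance of 2.23 Å at the transition state. The forecast of 2.25 Å for C2-C4 turned out 0.02 Å too long, which counts as a hit. For the carbon-oxygen contact, the same structure has an O1-C6 distance of 2.34 Å. The forecast of 2.45 Å for O1-C6 turned out 0.11 Å too long, which counts as a hit. In the motion across the saddle point, of the stretching of the two forming bonds in the imaginary mode, C2-C4 makes up 70%. At the far end of the reaction coordinate we find a C2-C4 distance of 1.44 Å at the product end of the path and an O1-C6 distance of 1.35 Å.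

With the geometry on the board, we can ask what the climb costs. The setting, unless another is named: electronic energy, ωB97M-V/def2-TZVP//B3LYP-D3(BJ)/def2-SVP, the gas phase, with a barrier measured from the complex of the two partners. A first figure for us to write down is a barrier that comes to 11.5 kcal/mol in electronic energy above the separated molecules at B3LYP-D3(BJ)/def2-SVP in the gas phase. The figure for our own setting is a barrier that comes to 19.0 kcal/mol in electronic energy above the complex of the two partners at ωB97M-V/def2-TZVP//B3LYP-D3(BJ)/def2-SVP in the gas phase. The blind forecast of 14.0 kcal/mol for the barrier in electronic energy above the complex of the two partners at ωB97M-V/def2-TZVP//B3LYP-D3(BJ)/def2-SVP in the gas phase turned out 5.0 kcal/mol too low.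

What does each partner spend on deforming to reach the saddle point? The electronic distortion energy of partner A at B3LYP-D3(BJ)/def2-SVP in the gas phase, 17.4 kcal/mol, is larger than that of partner B, 7.8 kcal/mol. Opposite those two entries we write an electronic interaction energy of -13.6 kcal/mol between the two distorted partners at the transition state at B3LYP-D3(BJ)/def2-SVP in the gas phase. How do the frontier orbitals line up? The gap from the HOMO of partner A to the LUMO of partner B at B3LYP-D3(BJ)/def2-SVP, 7.6 eV, and the gap from the HOMO of partner B to the LUMO of partner A at B3LYP-D3(BJ)/def2-SVP, 7.5 eV, are about the same. Across the whole step, the calculation has a reaction energy that comes to -79.7 kcal/mol in electronic energy between the minima at the two ends of the path at ωB97M-V/def2-TZVP//B3LYP-D3(BJ)/def2-SVP in the gas phase.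

That leaves one question on the board: how far along is the saddle point? By bond order is meant the Wiberg bond order in the IAO basis, by charge the IAO charge, at B3LYP-D3(BJ)/def2-SVP. For the two new contacts we read C2-C4 with a bond order of 0.26 at the transition state and O1-C6 with a bond order of 0.19. Among the bonds already present in the partners we read N5-O1 with a bond order of 1.40, C2-N5 with a bond order of 2.13 and C4-C6 with a bond order of 2.53. Taking each new contact in turn, C2-C4 has made 22% of its change in bond order, and O1-C6 has made 17% of its change in bond order. On average the two forming bonds stand at 19% of their change in bond order. The blind forecast that the transition state would be early holds: the transition state is early.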